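The forecaster saw the structures, the bonds that change, the level, the medium and what was asked, and it saw no number of the calculation. Before it lay the reaction `Cl[C:1]1=[CH:6]C[CH:3]=[CH:5]1.O=[N+]([O-])[C:9]#[C:2]C(F)(F)F>>O=[N+]([O-])[C:9]1=[C:2](C(F)(F)F)[C@H:3]2C[C@@H:6]1[C:1](Cl)=[CH:5]2`. The step drawn here, read from left to right, is a Diels-Alder reaction with an alkyne as the dienophile. Partner A is `Cl[C:1]1=[CH:6]C[CH:3]=[CH:5]1`, which bears C1, C3, C5 and C6, and partner B is `O=[N+]([O-])[C:9]#[C:2]C(F)(F)F`, which bears C2 and C9.

Partner A is a five-membered ring with chlorine on C1. Its double bonds C6-C1 and C5-C3 are joined through C1-C5, and a methylene group closes the ring between C3 and C6. Partner B has the triple bond C9-C2, with a nitro group on C9 and a trifluoromethyl group on C2. Two bonds form, C6-C9 and C3-C2, and the methylene group becomes the bridge of a bicyclic product. C1-C5 rises to a double bond, C6-C1 and C5-C3 drop to single bonds, and C9-C2 is drawn double in the product. Six atoms, C6, C1, C5, C3, C2 and C9, make up the ring of the reacting atoms.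

The forecaster reasoned that the nitro group on C9 would withdraw most strongly and make C2 the site of the largest empty-orbital coefficient. The forecaster argued that the chlorine on C1 would lower the coefficient at the neighbouring end C6 and raise it at the distant end C3, which is probably mistaken, since a weak π donor in that position usually makes the HOMO coefficient larger at C6. On that premise C3 should be the nucleophilic end of partner A, and it should pair with C2. The forecaster concluded that C3-C2 would be the shorter and more developed bond at the transition state and that C6-C9 would be the longer one. On the height of the barrier, the forecaster reasoned that the ring would hold its ends in the reactive geometry and that the two groups on the alkyne would lower the electronic barrier as strong acceptors. The forecaster expected the free energy to include an entropic penalty for bringing two molecules together. The forecaster judged that a strongly exergonic reaction of a reactive diene with an activated alkyne should pass an early transition state with its bonds still long against their final lengths.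

The calculation starts from the frontier orbitals of the separate partners. Partner A has the HOMO of partner A at -6.2 eV at B3LYP-D3(BJ)/def2-SVP and the LUMO of partner A at -0.9 eV at B3LYP-D3(BJ)/def2-SVP. Partner B has the HOMO of partner B at -8.9 eV at B3LYP-D3(BJ)/def2-SVP and the LUMO of partner B at -3.7 eV at B3LYP-D3(BJ)/def2-SVP. Across the two partners, the gap from the HOMO of partner A to the LUMO of partner B at B3LYP-D3(BJ)/def2-SVP, 2.5 eV, is smaller than the gap from the HOMO of partner B to the LUMO of partner A at B3LYP-D3(BJ)/def2-SVP, 8.0 eV.

For the energies, energies are given in free energy (low modes after Grimme, 1 M) at ωB97M-V/def2-TZVP//B3LYP-D3(BJ)/def2-SVP in the gas phase and a barrier is counted from the separated molecules, unless something else is named. Over the whole step the calculation gives a reaction energy of -39.6 kcal/mol in free energy (low modes after Grimme, 1 M) between the separate, relaxed molecules of the two sides at ωB97M-V/def2-TZVP//B3LYP-D3(BJ)/def2-SVP in the gas phase. The climb to the transition state comes out as a 17.8 kcal/mol barrier in free energy (low modes after Grimme, 1 M) above the separated molecules at ωB97M-V/def2-TZVP//B3LYP-D3(BJ)/def2-SVP in the gas phase. The blind forecast of 23.0 kcal/mol for the barrier in free energy (low modes after Grimme, 1 M) above the separated molecules at ωB97M-V/def2-TZVP//B3LYP-D3(BJ)/def2-SVP in the gas phase was 5.2 kcal/mol too high.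

The saddle point itself has a single imaginary frequency of 290i cm-1. Of the stretching of the two forming bonds in the imaginary mode, C6-C9 makes up 56%. Along the path the bonds change in one stage. The optimised structure has C6-C9 measuring 2.32 Å at the transition state. The forecast of 2.45 Å for C6-C9 was 0.13 Å too long, which counts as a hit. On the other side of the ring the structure has C3-C2 measuring 2.35 Å. The forecast of 2.15 Å for C3-C2 was 0.20 Å too short. The product end of the path has C6-C9 measuring 1.53 Å at the product end of the path and C3-C2 measuring 1.55 Å.

The electronic picture of the saddle point comes next, and bond orders are Wiberg bond orders in the IAO basis and charges are IAO charges, at B3LYP-D3(BJ)/def2-SVP. The forming bonds show C6-C9 with a bond order of 0.23 at the transition state and C3-C2 with a bond order of 0.24. The ring of partner A shows C1-C5 with a bond order of 1.29, C6-C1 with a bond order of 1.49 and C5-C3 with a bond order of 1.54. The alkyne unit of partner B shows C9-C2 with a bond order of 2.42.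

The four carbons at the ends of the forming bonds each carry a charge. For one end of partner A the path runs from a charge of -0.17 e on C6 at the reactant end of the path to a charge of -0.12 e on C6 at the transition state. For its other end the path runs from a charge of -0.14 e on C3 at the reactant end of the path to a charge of -0.10 e on C3 at the transition state. In partner B the path runs from a charge of 0.06 e on C9 at the reactant end of the path to a charge of 0.01 e on C9 at the transition state. Its neighbour goes from a charge of -0.04 e on C2 at the reactant end of the path to a charge of -0.10 e on C2 at the transition state.

How far have the forming bonds come? C6-C9 stands at 23% of its change in bond order, and C3-C2 stands at 24% of its change in bond order. At the transition state, C3-C2 and C6-C9 are about equally far along, with a synchronicity of 0.99 at the transition state. On average the two forming bonds stand at 24% of their change in bond order at the transition state. As to the look of the transition state, the blind forecast that the transition state would be early holds: this is an early transition state.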